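What barrier does the calculation give for `C[CH:8]=[N+:7]=[N-:1].C[C:9]#[C:4]c1ccoc1>>C[C@@H:8]1[N:7]=[N:1][C:4](c2ccoc2)=[C:9]1C` on the same set of geometries, level after level?

The bonds to be made are C8-C9 and N1-C4. Neither molecule loses a bond outright as drawn. C8-N7 drops to a single bond, and C9-C4 drops to a double bond. C8 carries a methyl group and a hydrogen, C9 carries a methyl group, and C4 carries the furan ring. The drawn product has C8, N7, N1, C4 and C9 joined in a five-membered ring.

As drawn, from left to right, this step is a 1,3-dipolar cycloaddition of a diazo compound to an alkyne.

At the saddle point the reacting atoms form a ring of five atoms. The saddle point and the minima on both sides were optimised at B3LYP-D3(BJ)/def2-SVP in the gas phase, and each other level is a single point on those geometries. Two things are open. What does going from the geometry's own level to each other level do to the barrier? And what height does the barrier have at each level? The level is B3LYP-D3(BJ)/def2-SVP in the gas phase, the energies are given in electronic energy and a barrier is counted from the separated molecules, unless something else is named.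

The first level to try keeps the basis set and carries the same functional's name with the dispersion term removed. Set against B3LYP-D3(BJ)/def2-SVP, B3LYP/def2-SVP//B3LYP-D3(BJ)/def2-SVP raises the barrier, counted from the separated molecules, by 7.2 kcal/mol; both barriers are in electronic energy in the gas phase. The next keeps the functional and its dispersion term and takes another basis set. Set against B3LYP-D3(BJ)/def2-SVP, B3LYP-D3(BJ)/def2-TZVP//B3LYP-D3(BJ)/def2-SVP raises the barrier, counted from the separated molecules, by 2.2 kcal/mol; both barriers are in electronic energy in the gas phase. Then come three other functionals, and the first of them has a basis set of its own. Set against B3LYP-D3(BJ)/def2-SVP, M06-2X/6-31G(d)//B3LYP-D3(BJ)/def2-SVP raises the barrier, counted from the separated molecules, by 1.6 kcal/mol; both barriers are in electronic energy in the gas phase. The second of them returns to the basis set of the step before. Set against B3LYP-D3(BJ)/def2-SVP, PBE0-D3(BJ)/def2-TZVP//B3LYP-D3(BJ)/def2-SVP raises the barrier, counted from the separated molecules, by 1.4 kcal/mol; both barriers are in electronic energy in the gas phase. The third keeps that basis set and changes the functional once again. Set against B3LYP-D3(BJ)/def2-SVP, ωB97X-D/def2-TZVP//B3LYP-D3(BJ)/def2-SVP raises the barrier, counted from the separated molecules, by 5.4 kcal/mol; both barriers are in electronic energy in the gas phase.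

The barriers themselves come in the same order of levels, starting from the geometry's own: level after level on the same structures (the saddle point and the minima on both sides, from B3LYP-D3(BJ)/def2-SVP), the barrier in electronic energy above the separated molecules in the gas phase reads 14.1 kcal/mol at B3LYP-D3(BJ)/def2-SVP, 21.3 kcal/mol at B3LYP/def2-SVP, 16.3 kcal/mol at B3LYP-D3(BJ)/def2-TZVP, 15.7 kcal/mol at M06-2X/6-31G(d), 15.5 kcal/mol at PBE0-D3(BJ)/def2-TZVP and 19.5 kcal/mol at ωB97X-D/def2-TZVP.

What energy separates the two sides of the step, level by level? At the geometry's own level the calculation puts the step at a reaction energy of -55.0 kcal/mol between the separate, relaxed molecules of the two sides, in electronic energy at B3LYP-D3(BJ)/def2-SVP in the gas phase. Next in the order stands a reaction energy of -47.2 kcal/mol between the separate, relaxed molecules of the two sides, in electronic energy at B3LYP/def2-SVP//B3LYP-D3(BJ)/def2-SVP in the gas phase. The third entry is a reaction energy of -50.2 kcal/mol between the separate, relaxed molecules of the two sides, in electronic energy at B3LYP-D3(BJ)/def2-TZVP//B3LYP-D3(BJ)/def2-SVP in the gas phase. Then comes a reaction energy of -60.4 kcal/mol between the separate, relaxed molecules of the two sides, in electronic energy at M06-2X/6-31G(d)//B3LYP-D3(BJ)/def2-SVP in the gas phase. The fifth entry is a reaction energy of -60.2 kcal/mol between the separate, relaxed molecules of the two sides, in electronic energy at PBE0-D3(BJ)/def2-TZVP//B3LYP-D3(BJ)/def2-SVP in the gas phase. The series closes with a reaction energy of -56.5 kcal/mol between the separate, relaxed molecules of the two sides, in electronic energy at ωB97X-D/def2-TZVP//B3LYP-D3(BJ)/def2-SVP in the gas phase.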